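Pair for later: `C[C:5](C)=[N+:1](Cc1ccccc1)[BH3-:4]>>C[CH:5](C)[N:1](Cc1ccccc1)[BH2:4]` and `C[C:5](C)=[N+:1](c1ccccc1)[BH3-:4]>>C[CH:5](C)[N:1](c1ccccc1)[BH2:4]`. The two reactions drawn here belong to one class: read from left to right, each is a hydride shift from boron to carbon in the Lewis adduct of a borane and an imine.

One thing differs between the two structures: the group on N1, a benzyl group in the benzyl member and a phenyl group in the phenyl member. In the benzyl member a methylene carbon stands between N1 and the six-membered ring; in the phenyl member a ring carbon is bonded to N1 directly. Either way the group sits right on N1, a reacting atom, next to C5 and B4. The rest of the reactant is common to both. N1 carries a formal plus charge and is double-bonded to C5, and C5 bears two methyl groups. B4 carries a formal minus charge, is bonded to N1 and holds three hydrogens, H4 among them. The drawn change is the same for both members: H4-C5 forms, B4-H4 breaks, and C5-N1 drops to a single bond. Both products have no formal charges. In each, C5 is now the central carbon of an isopropyl group on N1, with H4 as its hydrogen, and B4 is left on N1 with two hydrogens.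

Both members' barriers are counted from the reactant at its lowest located minimum; no lower barrier is named where the two lie within 1.0 kcal/mol; the numbers compared are electronic energies in the gas phase; no structure is optimised anew for either level: the geometries are those of B3LYP-D3(BJ)/def2-SVP. At B3LYP-D3(BJ)/def2-SVP one finds a barrier of 27.2 kcal/mol for the benzyl member and of 25.9 kcal/mol for the phenyl member; between the two lies a gap of 1.3 kcal/mol, the phenyl member being the lower. The benzyl member's barrier stands at 25.5 kcal/mol and the phenyl member's at 25.8 kcal/mol at ωB97M-V/def2-TZVP: the two lie 0.3 kcal/mol apart, too close to call. With the change of level the benzyl member's barrier moves by -1.7 kcal/mol and the phenyl member's by -0.1 kcal/mol: the gap (the phenyl member's barrier less the benzyl member's) goes from -1.3 kcal/mol to +0.3 kcal/mol and so moves by 1.6 kcal/mol. Among 130 counted pairs that 95 reactions of the class form, a barrier's move has a median size of 0.7 kcal/mol, a gap's move one of 0.8 kcal/mol, and eight of ten gaps move by no more than 1.5 kcal/mol; among the 83 pairs with a called gap at B3LYP-D3(BJ)/def2-SVP the order is the same at ωB97M-V/def2-TZVP for 69, the other way round for none and too close to call for 14; this pair is among those counted. Should a further pair of this class come up, carry the gap over from B3LYP-D3(BJ)/def2-SVP to ωB97M-V/def2-TZVP unchanged and allow 1.5 kcal/mol, which covers eight cases of ten; a barrier by itself moves by 0.7 kcal/mol in the median, no further than a gap (0.8 kcal/mol); the 1.5 kcal/mol comes from the spread of the gaps' moves and says nothing of the error of either level. Worked on this pair: a move of 1.6 kcal/mol, beyond the allowance of 1.5 kcal/mol; the pair's order, called at B3LYP-D3(BJ)/def2-SVP, comes too close to call at ωB97M-V/def2-TZVP.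

How often such an estimate holds was counted on some computed cases of the class; for further cases it may hold less often.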